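The step is drawn as `C[N+:4](C)(C)[N-:2][C:7](=[O:8])[CH2:6]c1ccccc1F>>C[N:4](C)C.Fc1ccccc1[CH2:6][N:2]=[C:7]=[O:8]`. N4 carries three methyl groups and a formal plus charge, and the N2 beside it carries a formal minus charge. N2 is also joined to the carbonyl carbon C7, which bears O8 and the methylene carbon C6. On C6 sits a benzene ring with a fluorine on the ring position next to the point of attachment.

Which bonds have to change? One bond forms and two break: C6-N2 forms, while C6-C7 and N2-N4 break. C7-N2 rises to a double bond, and N4 leaves with its three methyl groups as a neutral amine. The step drawn here, read from left to right, is a Curtius-type rearrangement of an N-acyl aminimide, the carbon group passing from the acyl carbon to nitrogen as the tertiary amine leaves.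

Do these changes come in one stage or in several? Along the path the bonds change in one stage.

What does the structure at the top of the path look like? The path opens with C6-C7 at 1.53 Å at the reactant end of the path and N2-N4 at 1.47 Å. Then comes C6-N2 at 2.08 Å and C6-C7 at 1.84 Å and N2-N4 at 2.20 Å at the transition state.

How far has each bond come there? By bond order is meant the Wiberg bond order in the IAO basis, by charge the IAO charge, at B3LYP-D3(BJ)/def2-SVP. N2-N4 has made 74% of its change in bond order at the transition state, and C6-C7 has made 52% of its change in bond order. For the new bond, C6-N2 has made 29% of its change in bond order. Which of the two bonds at N2 changes first? Along the path N2-N4 changes before C6-N2.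

Where between reactant and product does this point lie? On average the three forming and breaking bonds stand at 51% of their change in bond order at the transition state, and this is a central transition state.

What has happened at C7 by then? The calculation has a C7-N2 bond order of 1.77 at the transition state, beside a C7-O8 bond order of 1.69.

What becomes of the charge on the nitrogen that leaves? The charge on N4 runs from 0.17 e on N4 at the reactant end of the path to -0.11 e on N4 at the transition state. For its neighbour the calculation has -0.46 e on N2 at the reactant end of the path and -0.33 e on N2 at the transition state.

How high is this point, and where does the step end? What follows is electronic energy at ωB97X-D/def2-TZVP on geometries from B3LYP-D3(BJ)/def2-SVP in the gas phase, with each barrier counted from the reactant at its lowest located minimum, wherever nothing else is named. The climb comes out as a 35.7 kcal/mol barrier in electronic energy above the reactant at its lowest located minimum at ωB97X-D/def2-TZVP//B3LYP-D3(BJ)/def2-SVP in the gas phase. At the far end of the step stands a reaction energy of -16.5 kcal/mol in electronic energy between the separate, relaxed molecules of the two sides at ωB97X-D/def2-TZVP//B3LYP-D3(BJ)/def2-SVP in the gas phase.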